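Two bonds have to be made in `CC(C)(C)[C:5]#[N+:7][S-:1].CS[CH:8]=[CH2:9]>>CS[C@@H:8]1[C:5](C(C)(C)C)=[N:7][S:1][CH2:9]1`, C5-C8 and S1-C9, while the two bonds that give way in order are C5-N7, triple as drawn and double in the product, and C8-C9, which drops to a single bond. As drawn, from left to right, this step is a 1,3-dipolar cycloaddition of a nitrile sulfide to an alkene. The three reacting atoms of the nitrile sulfide run C5, N7, S1. C5 carries a tert-butyl group and has its triple bond to N7; N7 bears the formal positive charge, and S1, at the other end of the chain, bears the formal negative charge and has no further substituent. The alkene partner is methyl vinyl sulfide. Its double bond joins C8 and C9. C8 bears the sulfur of the methylthio group and one hydrogen, and C9 is a methylene end with two hydrogens. The sulfur of the methylthio group carries no label, and none of its bonds changes in this step. The ends are paired as drawn: C5 meets C8, the carbon that bears the methylthio group, and S1 meets C9, the methylene end. What is new in the product is a neutral five-membered ring of C5, N7, S1, C9 and C8, with the formal charges gone. The tert-butyl group and the methylthio group now stand on the adjacent ring atoms C5 and C8, and C8, which keeps its one hydrogen, is drawn as a stereocentre of one defined configuration. Geometries from B3LYP-D3(BJ)/def2-SVP; on them electronic energies in the gas phase, barriers from the separated molecules. This step's barrier is 5.2 kcal/mol at B3LYP-D3(BJ)/def2-SVP and 10.9 kcal/mol at ωB97M-V/def2-TZVP: it moves by +5.7 kcal/mol. That move has a median of +5.1 kcal/mol in its class (453 steps computed alike) and runs from +4.1 kcal/mol to +6.2 kcal/mol in eight of ten: this step lies inside that span. The barrier at B3LYP-D3(BJ)/def2-SVP with the class's median added came within 1.1 kcal/mol of the barrier at ωB97M-V/def2-TZVP in eight of ten or more of these steps: allow for as much on a next step of the class. For this step too the sum came within the allowance: 10.3 kcal/mol, 0.6 kcal/mol from its barrier at ωB97M-V/def2-TZVP.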